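`C[Si](C)(C)O/[CH:7]=[CH:2]/[CH2:5][B:4](C)C`

Here are the two bonds to watch, B4-C7 and B4-C5, in the reaction as drawn: `C[Si](C)(C)O/[CH:7]=[CH:2]/[CH2:5][B:4](C)C>>C[Si](C)(C)O[C@H:7]([B:4](C)C)[CH:2]=[CH2:5]`. As drawn, from left to right, this step is a 1,3-borotropic shift of an allylboron compound.

Which of the two is made and which is broken? B4-C7 forms and B4-C5 breaks. Now read the reactant from one end of its chain to the other. You have an open chain of three carbons: C7, C2 and C5. C7 carries one hydrogen and an oxygen, and that oxygen carries a silicon atom with three methyl groups on it. C2 carries one hydrogen and is joined to C7 by a double bond. The oxygen on C7 and the carbon C5 on C2 are drawn trans on that double bond. C5 is a methylene carbon, joined to C2 by a single bond and to B4 on its other side. What else does the boron carry? Two methyl groups, and you find both on B4 on the right-hand side too. The oxygen with its silicon and three methyl groups also stays on C7.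

What happens inside the carbon chain? C5-C2 rises to a double bond, and C2-C7 drops to a single bond. So what is new in the product? C7 now bears four different substituents, namely hydrogen, the oxygen, C2 and B4, and it is drawn with one defined configuration. C5 is now a methylene end, doubly bonded to C2. B4 has three carbon neighbours on both sides of the arrow, and the new one is C7.

Counted from the reactant at its lowest located minimum; in this class one molecule passes through the saddle point; all at B3LYP-D3(BJ)/def2-SVP, geometries and harmonic frequencies too, as an ideal gas at 298.15 K and 1 atm. The Gibbs free energy of activation is the electronic barrier plus the changes in zero-point energy and thermal enthalpy, plus the entropy term, which is minus the temperature times the change in entropy. 17.8 kcal/mol in electronic energy, 21.1 kcal/mol in free energy: a correction of +3.3 kcal/mol. One molecule keeps its translation and nearly all its rotation: the entropy term alone comes to +3.3 kcal/mol. In the 131 reactions counted for this class the median correction is +2.8 kcal/mol, four in five from +1.4 kcal/mol to +4.1 kcal/mol; here it lies inside that range. For a further reaction of the class: its electronic barrier plus 2.8 kcal/mol, margin 1.4 kcal/mol: enough in at least four of five counted reactions. Here: 20.6 kcal/mol by the sum, 21.1 kcal/mol by the calculation: 0.5 kcal/mol apart, inside the margin.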